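A: Start with the groups. The step as drawn is `CC(C)C/[C:7](=[CH:5]/[CH-:10][N+:9]#[C:1]C)[CH3:4]>>CC(C)C[C:7](/[CH:5]=[CH:10]\[N:9]=[CH:1]\C)=[CH2:4]`. C7 carries the methyl group C4 and an isobutyl group, and it is double-bonded to C5. C5 is bonded to C10, the carbon with the formal negative charge, and C10 is bonded to N9, which bears the formal positive charge. N9 is triple-bonded to C1, and C1 carries a methyl group of its own.

B: And the hydrogen that travels?

A: H4, one of the hydrogens on C4. H4-C4 breaks and H4-C1 forms. As drawn, from left to right, this step is a [1,6] shift of hydrogen from a methyl group, cis to the dipole on the far carbon of the vinyl group, to the nitrile carbon of a C-vinyl nitrile ylide, giving a 2-azatriene.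

B: What else changes in the drawing?

A: C4-C7 rises to a double bond, C7-C5 drops to a single bond, C5-C10 rises to a double bond, and N9-C1 drops from a triple to a double bond.

B: Then the open questions. How long are H4-C4 and H4-C1 at the saddle point, and how far has each come?

A: The optimised saddle point has H4-C1 at 1.44 Å and H4-C4 at 1.30 Å at the transition state. The two ends of the path carry an H4-C4 distance of 1.11 Å at the reactant end of the path and an H4-C1 distance of 1.11 Å at the product end of the path.

B: And in terms of bond order?

A: Bond orders are Wiberg bond orders in the IAO basis and charges are IAO charges, at B3LYP-D3(BJ)/def2-SVP. The transition state has an H4-C1 bond order of 0.39 at the transition state and an H4-C4 bond order of 0.54. H4-C4 stands at 43% of its change in bond order, and H4-C1 stands at 42% of its change in bond order. Put as a comparison, at the transition state, H4-C4 and H4-C1 are about equally far along.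

B: Where does that place it on the path?

A: The saddle point is central, and the path runs in one stage.

B: What about the chain of carbons between the two ends?

A: The same structure shows a C4-C7 bond order of 1.25 at the transition state, a C7-C5 bond order of 1.50 and a C5-C10 bond order of 1.32. Toward the nitrogen there is an N9-C10 bond order of 1.41.

B: Does H4 change its charge on the way across?

A: The calculation has a charge of 0.13 e on H4 at the reactant end of the path and a charge of 0.12 e on H4 at the transition state. The receiving carbon has a charge of -0.04 e on C1 at the reactant end of the path and a charge of 0.03 e on C1 at the transition state.

B: And the motion over the saddle?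

A: The structure has a single imaginary frequency of 1073i cm-1. H4-C1 makes up 53% of the stretching of the two forming and breaking bonds in the imaginary mode, and H4-C4 makes up 47% of the stretching of the two forming and breaking bonds in the imaginary mode.

B: How high is the barrier?

A: Energies are given in electronic energy at ωB97M-V/def2-TZVP//B3LYP-D3(BJ)/def2-SVP in the gas phase and a barrier is counted from the minimum at the reactant end of the path, unless something else is named. The calculation gives a barrier that comes to 13.6 kcal/mol in electronic energy above the minimum at the reactant end of the path at ωB97M-V/def2-TZVP//B3LYP-D3(BJ)/def2-SVP in the gas phase.

B: And where does the step end?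

A: It ends with a -23.2 kcal/mol reaction energy in electronic energy between the minima at the two ends of the path at ωB97M-V/def2-TZVP//B3LYP-D3(BJ)/def2-SVP in the gas phase.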